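`FC(F)(F)c1ccc([N:4]=[N+:2]=[N-:9])cc1.C=CC[CH:6]=[CH2:1]>>C=CC[C@H:6]1[N:9]=[N:2][N:4](c2ccc(C(F)(F)F)cc2)[CH2:1]1`

`FC(F)(F)c1ccc([N:4]=[N+:2]=[N-:9])cc1.C[Se][CH:6]=[CH2:1]>>C[Se][C@H:6]1[N:9]=[N:2][N:4](c2ccc(C(F)(F)F)cc2)[CH2:1]1`

As drawn, from left to right, either reaction is a 1,3-dipolar cycloaddition of an azide to an alkene.

One change between the two structures: the group on C6, allyl in the allyl member, methylseleno in the methylseleno member. The azide partner is the same in both, an aryl azide: a benzene ring with the azide chain on one carbon and a trifluoromethyl group on the ring carbon opposite it. The chain runs from N4, bonded to the ring, through N2, formally positive, to N9, formally negative, at the end. The allyl member's alkene partner is a five-carbon diene, two terminal double bonds linked by one methylene. Only C1-C6 reacts as drawn; the other vinyl unit stands untouched in the product. The methylseleno member's partner is methyl vinyl selenide, a vinyl group with selenium on C6 and a methyl group on the selenium. In both, C1 is the terminal methylene carbon and C6 the inner alkene carbon. Two bonds form: N4-C1 and N9-C6. C1-C6 drops to a single bond, and N4-N2 drops to a single bond. No link between two atoms is lost. The changed group sits directly on C6, an atom that gains a bond: through carbon in the allyl member, through selenium in the methylseleno member. Each product is a triazoline, a five-membered ring running N4, N2, N9, C6, C1, with a double bond between N2 and N9, the aryl ring on N4 and the changed group on C6.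

Which barrier is the lower is said only for gaps over 1.0 kcal/mol; each structure is optimised at B3LYP-D3(BJ)/def2-SVP, and the harmonic frequencies are computed on it at the same level; a barrier means, for both members, the height above the separated molecules; the level and the medium stay the same throughout: B3LYP-D3(BJ)/def2-SVP, in the gas phase; the free energies are for 298.15 K, each molecule taken as an ideal gas at 1 atm; at the saddle point the two molecules move as one: of two molecules' translation and rotation only one molecule's is left, and the free energy counts that loss where the electronic energy does not.

The barriers in electronic energy are 11.7 kcal/mol for the allyl member and 14.7 kcal/mol for the methylseleno member, a gap of 3.0 kcal/mol with the allyl member as the lower.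

In free energy the barrier is 24.7 kcal/mol for the allyl member and 27.3 kcal/mol for the methylseleno member: the allyl member has the lower one, by 2.6 kcal/mol.

Between electronic energy and free energy the two barriers move by +13.0 kcal/mol (the allyl member) and +12.6 kcal/mol (the methylseleno member); with its sign, as the methylseleno member's barrier less the allyl member's, the gap reads +3.0 kcal/mol and then +2.6 kcal/mol: a move of 0.4 kcal/mol.

Among 490 counted pairs that 505 reactions of the class form, a single barrier moves by a median of 13.8 kcal/mol, the gap of a pair by a median of 0.5 kcal/mol, signs left aside; eight of ten gaps keep within 1.0 kcal/mol; 278 of the pairs have a gap that is called in electronic energy: in free energy the order is kept in 222 of these, turned round in none and too close to call in 56; this pair is among those counted.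

Turning to a further pair of the class, the estimate of the gap in free energy is the gap in electronic energy, to within 1.0 kcal/mol in eight cases of ten; a barrier by itself moves by 13.8 kcal/mol in the median, at least twice as far as a gap (0.5 kcal/mol); what is counted is how the change of the kind of energy carries through a pair, not the error of the harmonic treatment.

With 0.4 kcal/mol, the move of this pair's gap lies within the 1.0 kcal/mol that eight of ten keep; and the order stands: the lower barrier is the allyl member's in electronic energy and in free energy.

How often such an estimate holds was counted on some computed cases of the class; for further cases it may hold less often.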